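`[Cl-:6].C=C[CH2:2][Cl:1]`

Let us start with what stands on the board. We have a free chloride ion, Cl6, and allyl chloride, `C=C[CH2:2][Cl:1]`. The reacting carbon C2 is a methylene group; it bears the chlorine Cl1 on one side and a vinyl group on the other. In this one step Cl6-C2 forms and C2-Cl1 breaks. What comes out is `C=C[CH2:2][Cl:6]` and a chloride ion again, with only the labels exchanged.

What would one say with no computer at hand? The forecaster reasoned that nucleophile and leaving group are the same ion, so that the two sides should lie at the same energy. For the climb, the forecaster argued that the neighbouring double bond could overlap with the orbital on the flattened carbon and should stabilise the transition structure against a saturated primary chloride. It reasoned that the continuum would screen the attraction between ion and molecule, so that no well of an ion-molecule complex should stand in the way of counting from the separated species. The forecaster judged chloride a moderately good nucleophile and a good leaving group, and it thought the primary carbon open to attack from the back.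

Now we need an energy, and we fix our convention once: what follows is electronic energy at ωB97M-V/def2-TZVP on geometries from B3LYP-D3(BJ)/ma-def2-SVP (with p functions on hydrogen) in a conductor-like polarizable continuum model of acetonitrile wherever nothing else is named, with each barrier counted from the separated molecules; the geometries were optimised in that medium too. For the saddle point we then write down a barrier of 19.3 kcal/mol in electronic energy above the separated molecules at ωB97M-V/def2-TZVP//B3LYP-D3(BJ)/ma-def2-SVP (with p functions on hydrogen) in a conductor-like polarizable continuum model of acetonitrile. On the height of the climb, the blind forecast of 20.0 kcal/mol for the barrier in electronic energy above the separated molecules at ωB97M-V/def2-TZVP//B3LYP-D3(BJ)/ma-def2-SVP (with p functions on hydrogen) in a conductor-like polarizable continuum model of acetonitrile lies 0.7 kcal/mol over the calculated value and counts as a hit. The blind forecast of 0.0 kcal/mol for the reaction energy in electronic energy between the separate, relaxed molecules of the two sides at ωB97M-V/def2-TZVP//B3LYP-D3(BJ)/ma-def2-SVP (with p functions on hydrogen) in a conductor-like polarizable continuum model of acetonitrile is exactly the calculated value and counts as a hit.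

We stay with the same saddle point and walk through the kinds of energy. With the vibrational ground level included, going from electronic energy to electronic energy with zero-point energy at B3LYP-D3(BJ)/ma-def2-SVP (with p functions on hydrogen) in a conductor-like polarizable continuum model of acetonitrile moves the barrier, counted from the separated molecules, by 0.6 kcal/mol, which counts as about the same. The enthalpy of activation is the difference in enthalpy between the saddle point and the starting molecules, that is, electronic energy plus zero-point and thermal terms. For that quantity, going from electronic energy to enthalpy at B3LYP-D3(BJ)/ma-def2-SVP (with p functions on hydrogen) in a conductor-like polarizable continuum model of acetonitrile moves the barrier, counted from the separated molecules, by 0.8 kcal/mol, which counts as about the same. Next on our board stands the free energy: going from electronic energy to free energy (harmonic, 1 atm) at B3LYP-D3(BJ)/ma-def2-SVP (with p functions on hydrogen) in a conductor-like polarizable continuum model of acetonitrile raises the barrier, counted from the separated molecules, by 6.1 kcal/mol. We change the treatment of the soft vibrations: going from electronic energy to free energy (low modes after Grimme, 1 atm) at B3LYP-D3(BJ)/ma-def2-SVP (with p functions on hydrogen) in a conductor-like polarizable continuum model of acetonitrile raises the barrier, counted from the separated molecules, by 6.1 kcal/mol. We change the standard state as well, and the calculation yields a barrier of 23.5 kcal/mol in free energy (low modes after Grimme, 1 M) above the separated molecules at ωB97M-V/def2-TZVP//B3LYP-D3(BJ)/ma-def2-SVP (with p functions on hydrogen) in a conductor-like polarizable continuum model of acetonitrile.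

What remains is the method, with nothing moved in the structures: on the geometries optimised at B3LYP-D3(BJ)/ma-def2-SVP (with p functions on hydrogen), the saddle point's and those of the minima on both sides, the barrier in electronic energy above the separated molecules in a conductor-like polarizable continuum model of acetonitrile comes to 12.8 kcal/mol at B3LYP-D3(BJ)/ma-def2-SVP (with p functions on hydrogen), 17.5 kcal/mol at PBE0-D3(BJ)/def2-TZVP, 20.2 kcal/mol at ωB97X-D/def2-TZVP and 19.3 kcal/mol at ωB97M-V/def2-TZVP.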